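`CC(C)[CH2:9][NH2:8].N=[C:3]=[NH:4]`

Isobutylamine carries an isopropyl group on C9, its methylene carbon, and N8, the amino nitrogen, stands next to that carbon; carbodiimide, its partner, has at its centre C3, doubly bonded to N4 and to another nitrogen: `CC(C)[CH2:9][NH2:8].N=[C:3]=[NH:4]>>[H]/[N:8]=[CH:9]\C(C)C.[H]/N=[CH:3]\[NH2:4]`. This step is classed by the bonds that change in it: a carbon-hydrogen bond forms, a hydrogen-nitrogen bond forms, a carbon-hydrogen bond breaks, a hydrogen-nitrogen bond breaks, a carbon-nitrogen single bond becomes a double bond and a carbon-nitrogen double bond becomes a single bond; the other members are steps that start from two molecules, taken from a public data set and computed anew, that share this pattern. Of a structure only the changing bonds, and which of them have an atom in common, decide on membership; 9 non-hydrogen atoms is the largest member's size. C9 holds two hydrogens, H9 among them, and N8 holds two, H8 among them. On the carbodiimide, N4 bears one hydrogen, and the other nitrogen on C3 bears one as well. The amine gives up one hydrogen from each of its two neighbouring reacting atoms, and the carbodiimide takes both up across one of its carbon-nitrogen double bonds: C9-H9 breaks and C3-H9 forms, while N8-H8 breaks and N4-H8 forms. C9-N8 rises to a double bond, and N4-C3 drops to a single bond. At the saddle point the reacting atoms C9, H9, C3, N4, H8 and N8 form a ring of six atoms. The products are an imine, with one hydrogen left on N8 and one on C9, and formamidine, in which C3 bears the former H9 and N4 bears two hydrogens, the former H8 among them. The geometries come from B3LYP-D3(BJ)/def2-SVP; the barriers, electronic energies in the gas phase, count from the separated molecules. At B3LYP-D3(BJ)/def2-SVP this step's barrier is 33.5 kcal/mol, at ωB97M-V/def2-TZVP 43.7 kcal/mol: a move by +10.2 kcal/mol. Of its class 33 steps are computed alike: for them that move has a median of +10.6 kcal/mol, and eight of ten lie between +10.0 kcal/mol and +12.0 kcal/mol: this step lies inside that span. The barrier at ωB97M-V/def2-TZVP of a next step computed alike is estimated by its barrier at B3LYP-D3(BJ)/def2-SVP with the class's median added, give or take 1.4 kcal/mol: of the steps counted, eight of ten or more bear that out. Two distances for this step: 10.2 kcal/mol between its barriers at B3LYP-D3(BJ)/def2-SVP and at ωB97M-V/def2-TZVP as they stand, 0.4 kcal/mol once the median is added (44.1 kcal/mol): the latter is within the allowance. The 33 steps counted include this step.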